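Step to keep for later, with the groups on the reacting atoms read straight off the drawing: `C[Si](C)(C)CC[C:2]#[CH:5].C[S:8][OH:7]>>C[Si](C)(C)CC[C:2](=[CH2:5])[S@@:8](C)=[O:7]`. As drawn, from left to right, this step is a syn addition of a sulfenic acid to an alkyne over five centres, giving the vinyl sulfoxide.

Left side, two molecules. `[CH:5]#[C:2]CC[Si](C)(C)C` is a terminal alkyne: C5 carries one hydrogen, and C2 carries a two-carbon chain that ends in a trimethylsilyl group. `C[S:8][OH:7]` is methanesulfenic acid: S8 carries a methyl group and O7, and O7 carries H7. Right side, one molecule: `[CH2:5]=[C:2](CC[Si](C)(C)C)[S@@:8](C)=[O:7]`. Here C2 bears S8 and the silyl-capped chain and is double-bonded to C5, and C5 is a methylene end with two hydrogens, one of them the former H7. S8 holds the methyl group, O7 and C2, and it is drawn as a stereocentre with a defined configuration. New on the product side are C5-H7 and C2-S8; gone is O7-H7. H7 passes from O7 to C5. C5-C2 is drawn triple on the left and double on the right. The sulfur-oxygen link is drawn single on the left and double on the right.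

The geometries come from B3LYP-D3(BJ)/def2-SVP and stay the same at both levels; electronic energies in the gas phase are used throughout; a reaction energy is the difference between the separate, relaxed molecules of the two sides. For this step the calculation gives a reaction energy of -29.3 kcal/mol at B3LYP-D3(BJ)/def2-SVP and of -31.3 kcal/mol at ωB97M-V/def2-TZVP: a shift of -2.0 kcal/mol. For this class (289 counted steps), the median shift is -4.4 kcal/mol, with eight of ten between -5.1 kcal/mol and -2.8 kcal/mol; among those counted, this step lies over that span. On a further step of the class, the class's rule gives its reaction energy at ωB97M-V/def2-TZVP as the one at B3LYP-D3(BJ)/def2-SVP less 4.4 kcal/mol, allowing 1.6 kcal/mol, as far as that span reaches from the median; it is the shift's spread that the margin measures: how near either level comes to the true value is another matter. This step by the rule: -29.3 kcal/mol less 4.4 kcal/mol comes to -33.7 kcal/mol; at ωB97M-V/def2-TZVP the calculation gives -31.3 kcal/mol; 2.4 kcal/mol apart, outside the margin.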